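Which bonds change in this step, and how high is its barrier?

Start with the groups on the reacting atoms in `CCC(=O)/[CH:8]=[CH:4]/[CH2:3][O:1][C:5]#[N:2]>>CCC(=O)[C@@H:8]([CH:4]=[CH2:3])[N:2]=[C:5]=[O:1]`. On the left, C8 is an alkene carbon that carries one hydrogen and the carbonyl carbon of a ketone, whose other side is an ethyl group. C8 is double-bonded to C4, which also carries one hydrogen, and this double bond is drawn trans. C3 is a methylene carbon, joined to C4 on one side and to O1 on the other. O1 links C3 to C5, and C5 is the carbon of a cyano group, triple-bonded to the terminal N2. The chain N2, C5, O1, C3, C4, C8 is open as drawn, and its two ends carry no bond to each other.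

As drawn, from left to right, this step is a [3,3]-sigmatropic rearrangement of an allylic cyanate or thiocyanate to an isocyanate or isothiocyanate.

Take the bonds in turn. One bond forms and one breaks, and the other four change order. The new bond is N2-C8: the nitrogen end of the cyano group becomes attached to the carbon that bears the ketone. O1-C3 breaks, and this parts the methylene carbon from the oxygen. Along the alkene part, C4-C8 drops to a single bond and C3-C4 rises to a double bond. In the cyanate part, C5-O1 rises to a double bond and N2-C5 drops to a double bond. The ketone and its ethyl group stay as drawn on both sides. The reacting atoms N2, C5, O1, C3, C4 and C8 form a ring of six atoms at the saddle point, with the ketone carbonyl group s-cis to the reacting C4-C8 double bond.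

The product holds an isocyanate group made of N2, C5 and O1, attached through N2 to C8. C8 now bears one hydrogen, the ketone carbonyl carbon, N2 and C4, and C4 with C3 makes up a terminal vinyl group.

On geometries from B3LYP-D3(BJ)/def2-SVP throughout: electronic energies in the gas phase, with barriers from the reactant at its lowest located minimum.

-2.9 kcal/mol: by so much this step's barrier moves from M06-2X/def2-TZVP, 22.0 kcal/mol, to ωB97M-V/def2-TZVP, 19.1 kcal/mol.

For that change the class's median is -2.2 kcal/mol over 165 steps computed alike; eight of ten lie between -2.8 kcal/mol and -1.1 kcal/mol; this step lies under the lower end of that span.

The barrier at M06-2X/def2-TZVP with the class's median added came within 1.1 kcal/mol of the barrier at ωB97M-V/def2-TZVP in eight of ten or more of these steps: allow for as much on a next step of the class.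

On this step itself 22.0 kcal/mol with the median added gives 19.8 kcal/mol, 0.7 kcal/mol from the 19.1 kcal/mol at ωB97M-V/def2-TZVP: within that allowance.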